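Look at the groups on the reacting atoms in this reaction: `O=c1o[cH:6][cH:3][cH:9][cH:5]1.COC(=O)[C:7](OC(C)=O)=[CH2:8]>>COC(=O)[C@@:7]1(OC(C)=O)[C@@H:6]2OC(=O)[C@@H:5]([CH:9]=[CH:3]2)[CH2:8]1`. As drawn, from left to right, this step is a Diels-Alder reaction of a 2-pyrone with an alkene.

Start with the pyrone. It is a six-membered ring of five carbons and one oxygen, and one of those carbons carries a carbonyl oxygen, so the ring holds an ester group. Which atoms react? The four ring carbons C5, C9, C3 and C6, each with one hydrogen. C5 and C6 are the two ends of that chain, and each stands next to the ester group of the ring: C5 is bonded to the carbonyl carbon, C6 to the ring oxygen. C9 and C3 form the middle of the chain and bear hydrogen alone.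

Now the alkene. Its double bond runs between C7 and C8. What sits on each end? C8 is a methylene end with two hydrogens. C7 has no hydrogen: it bears a methyl ester group through its carbonyl carbon and an acetoxy group through oxygen.

Which bonds change? Two bonds form, C5-C8 and C6-C7. C8-C7, C5-C9 and C3-C6 each drop to a single bond. C9-C3 rises to a double bond.

What is new in the product? A six-membered ring of carbons, C5, C9, C3, C6, C7 and C8, bridged across C5 and C6 by the ester link of the pyrone. C5 and C6 each still bear one hydrogen, C7 bears the methyl ester and acetoxy groups, and C8 is now a ring methylene.

Counted from the separated molecules: electronic energies, gas phase, geometries from B3LYP-D3(BJ)/def2-SVP throughout. Between M06-2X/def2-TZVP and ωB97M-V/def2-TZVP this step's barrier moves by -0.3 kcal/mol: from 18.4 kcal/mol to 18.1 kcal/mol. In its class, 36 steps computed alike, the same change comes to 0.0 kcal/mol in the median and to between -0.4 kcal/mol and +0.5 kcal/mol in eight of ten: this step lies inside that span. A small median move, 0.0 kcal/mol: what counts on a next step of this class computed alike is the allowance, 0.5 kcal/mol around the barrier at M06-2X/def2-TZVP with the median added: it held in eight of ten or more of these steps. On this step itself 18.4 kcal/mol with the median added gives 18.4 kcal/mol, 0.3 kcal/mol from the 18.1 kcal/mol at ωB97M-V/def2-TZVP: within that allowance; without the median added the miss is 0.3 kcal/mol; this step is one of the 36 steps counted.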